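`C=[C:7](O)[C:2](=C)/[C:6](N)=[N:4]/C`

A: The bonds change inside a ring of four atoms at the saddle point: C7, C2, C6 and N4. The starting molecule is `C=[C:7](O)[C:2](=C)/[C:6](N)=[N:4]/C`. There C7, the carbon that bears the hydroxyl group and a methylene end, is bonded to C2, C2 is bonded to C6, and C6 carries the amino group and a double bond to N4.

B: And N4 holds the methyl group. What does the step do to C7?

A: It moves C7 across. C7-C2 breaks, and C7-N4 forms. The product is `C=[C:7](O)[N:4](C)[C:6](N)=[C:2]=C`.

B: What of the two bonds in between, as drawn?

A: C6-N4 drops to a single bond. C6-C2 rises to a double bond. C2 keeps its own methylene end, so in the product it stands between two double bonds.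

B: Then the whole hydroxyvinyl group travels from carbon to nitrogen, and the amidine carbon C6 stays where it is. How high is the saddle point for such a shift, and where does the product lie against the reactant?

A: One convention to begin with: unless something else is named, an energy here is an electronic energy at B3LYP-D3(BJ)/def2-SVP in the gas phase, and a barrier is counted from the minimum at the reactant end of the path. The structures of the saddle point and of both minima were optimised there. The calculation finds a barrier of 72.9 kcal/mol in electronic energy above the minimum at the reactant end of the path at B3LYP-D3(BJ)/def2-SVP in the gas phase.

B: And the other end of the path?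

A: For the product, the same optimisation yields a reaction energy of 33.0 kcal/mol in electronic energy between the minima at the two ends of the path at B3LYP-D3(BJ)/def2-SVP in the gas phase.

B: Every other level is then a single point on these structures. How much does the number depend on the level named beside it? Take the level with the same name minus the dispersion term to start.

A: That one gives a barrier of 72.6 kcal/mol in electronic energy above the minimum at the reactant end of the path at B3LYP/def2-SVP//B3LYP-D3(BJ)/def2-SVP in the gas phase. Set against the starting level, in electronic energy in the gas phase, the change from B3LYP-D3(BJ)/def2-SVP to B3LYP/def2-SVP//B3LYP-D3(BJ)/def2-SVP moves the barrier, counted from the minimum at the reactant end of the path, by 0.3 kcal/mol, which counts as about the same. The product comes with a reaction energy of 32.8 kcal/mol in electronic energy between the minima at the two ends of the path at B3LYP/def2-SVP//B3LYP-D3(BJ)/def2-SVP in the gas phase.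

B: Next the two levels with the triple-zeta basis set. What comes out for the first of them?

A: The saddle point stands at a barrier of 74.6 kcal/mol in electronic energy above the minimum at the reactant end of the path at M06-2X/def2-TZVP//B3LYP-D3(BJ)/def2-SVP in the gas phase. As for the shift, in electronic energy in the gas phase, the change from B3LYP-D3(BJ)/def2-SVP to M06-2X/def2-TZVP//B3LYP-D3(BJ)/def2-SVP raises the barrier, counted from the minimum at the reactant end of the path, by 1.6 kcal/mol. For the two ends, this level has a reaction energy of 30.6 kcal/mol in electronic energy between the minima at the two ends of the path at M06-2X/def2-TZVP//B3LYP-D3(BJ)/def2-SVP in the gas phase.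

B: And the remaining level?

A: Its single points lead to a barrier of 74.6 kcal/mol in electronic energy above the minimum at the reactant end of the path at ωB97M-V/def2-TZVP//B3LYP-D3(BJ)/def2-SVP in the gas phase. The two minima are separated by a reaction energy of 32.2 kcal/mol in electronic energy between the minima at the two ends of the path at ωB97M-V/def2-TZVP//B3LYP-D3(BJ)/def2-SVP in the gas phase.

B: What is the shift there against the level of the optimisation?

A: Here, in electronic energy in the gas phase, the change from B3LYP-D3(BJ)/def2-SVP to ωB97M-V/def2-TZVP//B3LYP-D3(BJ)/def2-SVP raises the barrier, counted from the minimum at the reactant end of the path, by 1.7 kcal/mol.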